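How far does the barrier of this step differ between two kinds of calculation, and what should I allow for on a next step of its class?

Let's begin with the reaction as drawn: `C[C:7](=[O:9])[SiH2:3]c1ccc(F)cc1>>C[C:7][O:9][SiH2:3]c1ccc(F)cc1`. As drawn, from left to right, this step is a 1,2-shift of silicon from carbon to oxygen in an acylsilane.

Look at C7, the carbonyl carbon of the reactant. It has three neighbours: a methyl group, O9 through a double bond, and Si3. It carries no hydrogen. O9 has C7 as its sole neighbour. Si3 has four neighbours: C7, two hydrogens and the ring carbon of an aryl group.

That aryl group is a benzene ring of six carbons. One fluorine atom sits on the ring, at the position opposite the point of attachment. The ring and its fluorine are drawn the same on both sides of the arrow, and the methyl group is too.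

The three reacting atoms form a chain in the reactant: Si3 is joined to C7, and C7 is joined to O9. Si3 and O9 have no bond between them in that drawing. Now read across the arrow. Si3-O9 forms as the new bond. Si3-C7 breaks. C7-O9 drops to a single bond.

The product is an isomer of the reactant, and neither structure carries a formal charge. What is new in it is the link through oxygen: O9 now bears both C7 and Si3. C7 now bears two groups, the methyl group and O9, which makes it a carbene carbon. Si3 now bears O9 along with its two hydrogens and the aryl group.

On geometries from B3LYP-D3(BJ)/def2-SVP throughout: electronic energies in the gas phase, with barriers from the reactant at its lowest located minimum. Between B3LYP/def2-SVP and B3LYP-D3(BJ)/def2-SVP this step's barrier moves by +0.6 kcal/mol: from 34.2 kcal/mol to 34.8 kcal/mol. Its class, 43 steps computed alike, has a median of +1.4 kcal/mol for that change, with eight of ten from +0.5 kcal/mol to +2.1 kcal/mol: this step lies inside that span. In eight of ten or more of these steps the class's median, added to the barrier at B3LYP/def2-SVP, gave the barrier at B3LYP-D3(BJ)/def2-SVP to within 0.9 kcal/mol: on a next step of the class computed alike allow for that much. This step's own sum, 35.6 kcal/mol, misses its barrier at B3LYP-D3(BJ)/def2-SVP by 0.8 kcal/mol: within the allowance; without the median added the miss is 0.6 kcal/mol; this step is itself among the 43 steps counted. This step's barrier is better taken from ωB97M-V/def2-TZVP, which on the same geometries gives 27.1 kcal/mol.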